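Next to the reacting atoms of `C/[N+:5]([CH2-:1])=[CH:6]/[C:2](C)=[O:7].C[C:9]#[C:8]Br>>C[N:5]1[CH2:1][C:8](Br)=[C:9](C)[C@H:6]1[C:2](C)=[O:7]` stand an acetyl group on C6, a methyl group on N5, a methyl group on C9 and a bromine atom on C8. The step drawn here, read from left to right, is a 1,3-dipolar cycloaddition of an azomethine ylide to an alkyne. The ylide is an open chain of three atoms, C1, N5 and C6. C1 is a methylene carbon with a formal negative charge, N5 bears a formal positive charge, and a double bond joins N5 to C6, which also carries one hydrogen. The acetyl carbon C2 is bonded to C6 and doubly bonded to O7. The alkyne has a triple bond between C8 and C9. Two new carbon-carbon bonds form: C1-C8 joins the methylene end to the carbon bearing bromine, and C6-C9 joins the carbon bearing the acetyl group to the carbon bearing methyl. The C9-C8 triple bond becomes a double bond. In the product, N5 has three single bonds and no formal charge, and C1 is neutral. The new ring has five members: N5, C1, C8, C9 and C6. C6 is a stereocentre there, drawn as one configuration. No structure was relaxed in a solvent model: each such model acts on the gas-phase geometries as they are; the level is B3LYP-D3(BJ)/def2-SVP throughout, and the kind of energy is electronic; each barrier stands above the separated molecules. The barrier of this step is 3.0 kcal/mol in the gas phase, 5.0 kcal/mol in a conductor-like polarizable continuum model of acetonitrile, and the shift is +2.0 kcal/mol. Among the steps counted for the class, 142 in all, a median shift of +2.6 kcal/mol is found, and a span of +1.8 kcal/mol to +3.2 kcal/mol for eight of ten; this step belongs to those counted and lies within that span. As for a further step of this class, the class's rule gives that step's barrier in the conductor-like model of acetonitrile as the one in the gas phase plus 2.6 kcal/mol, plus or minus 0.8 kcal/mol, the span's greatest distance from the median; no error of a continuum model is in that margin, only the spread of the shift. For the step at hand, 3.0 kcal/mol plus 2.6 kcal/mol gives 5.6 kcal/mol; the barrier computed in the conductor-like model of acetonitrile is 5.0 kcal/mol; the gap, 0.6 kcal/mol, lies inside the margin; without the 2.6 kcal/mol of the rule the gap is 2.0 kcal/mol.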